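Start with the drawing, as any bench chemist does. In `Cc1c[nH:9][c:7](=[O:5])cn1`, N9 carries H9, and its ring neighbour C7 carries O5 as a carbonyl oxygen. The ring has six atoms, two of them nitrogen, and it also bears a methyl group. The partner is water, `[OH2:3]`. The whole step as drawn is `Cc1c[nH:9][c:7](=[O:5])cn1.[OH2:3]>>Cc1c[n:9][c:7]([OH:5])cn1.[OH2:3]`. As drawn, from left to right, this step is a tautomerisation by a 1,3-proton shift over one relay molecule.

Two bonds break, N9-H9 and O3-H3, and two form, H9-O3 and O5-H3. C7-O5 drops to a single bond. On the right, O5 carries the former H3, N9 has lost its hydrogen, and the water holds H9 in place of H3.

How high is the barrier of this step? And when someone quotes that barrier in a notebook, which number do they mean? How far apart do the kinds of energy, the methods and the media place one and the same saddle point?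

The setting, unless another is named: electronic energy, ωB97M-V/def2-TZVP//B3LYP-D3(BJ)/ma-def2-SVP (with p functions on hydrogen), a conductor-like polarizable continuum model of water, with a barrier measured from the separated molecules; the geometries were optimised in that medium too. The plain starting figure for this saddle point is an 11.0 kcal/mol barrier at ωB97M-V/def2-TZVP//B3LYP-D3(BJ)/ma-def2-SVP (with p functions on hydrogen) in a conductor-like polarizable continuum model of water, in electronic energy, above the separated molecules.

Now go through the energy terms in turn. Zero-point energy is the vibrational energy that a molecule keeps even in its lowest state. With that term included, the climb comes to an 8.7 kcal/mol barrier at ωB97M-V/def2-TZVP//B3LYP-D3(BJ)/ma-def2-SVP (with p functions on hydrogen) in a conductor-like polarizable continuum model of water, in electronic energy with zero-point energy, above the separated molecules. Next comes a 7.3 kcal/mol barrier at ωB97M-V/def2-TZVP//B3LYP-D3(BJ)/ma-def2-SVP (with p functions on hydrogen) in a conductor-like polarizable continuum model of water, in enthalpy, above the separated molecules. The step to free energy brings an 18.4 kcal/mol barrier at ωB97M-V/def2-TZVP//B3LYP-D3(BJ)/ma-def2-SVP (with p functions on hydrogen) in a conductor-like polarizable continuum model of water, in free energy (harmonic, 1 atm), above the separated molecules. A separate handling of the low modes gives an 18.6 kcal/mol barrier at ωB97M-V/def2-TZVP//B3LYP-D3(BJ)/ma-def2-SVP (with p functions on hydrogen) in a conductor-like polarizable continuum model of water, in free energy (low modes after Grimme, 1 atm), above the separated molecules. Changing the standard state brings a 16.5 kcal/mol barrier at ωB97M-V/def2-TZVP//B3LYP-D3(BJ)/ma-def2-SVP (with p functions on hydrogen) in a conductor-like polarizable continuum model of water, in free energy (harmonic, 1 M), above the separated molecules. With both of those choices made, the calculation has a 16.7 kcal/mol barrier at ωB97M-V/def2-TZVP//B3LYP-D3(BJ)/ma-def2-SVP (with p functions on hydrogen) in a conductor-like polarizable continuum model of water, in free energy (low modes after Grimme, 1 M), above the separated molecules.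

What happens when the method is swapped? Level after level on the same structures (the saddle point and the minima on both sides, from B3LYP-D3(BJ)/ma-def2-SVP (with p functions on hydrogen)), the barrier in electronic energy above the separated molecules in a conductor-like polarizable continuum model of water reads 9.9 kcal/mol at B3LYP-D3(BJ)/ma-def2-SVP (with p functions on hydrogen), 9.4 kcal/mol at M06-2X/def2-TZVP, 13.0 kcal/mol at ωB97X-D/def2-TZVP and 11.0 kcal/mol at ωB97M-V/def2-TZVP.

The medium is the remaining setting to try. Going from the gas phase to a conductor-like polarizable continuum model of dichloromethane at B3LYP-D3(BJ)/ma-def2-SVP (with p functions on hydrogen), both on the geometries optimised in a conductor-like polarizable continuum model of water, in electronic energy, raises the barrier, counted from the separated molecules, by 8.3 kcal/mol. For a second medium, going from the gas phase to a conductor-like polarizable continuum model of acetonitrile at B3LYP-D3(BJ)/ma-def2-SVP (with p functions on hydrogen), both on the geometries optimised in a conductor-like polarizable continuum model of water, in electronic energy, raises the barrier, counted from the separated molecules, by 9.2 kcal/mol. For the medium of the geometry, going from the gas phase to a conductor-like polarizable continuum model of water at B3LYP-D3(BJ)/ma-def2-SVP (with p functions on hydrogen), both on the geometries optimised in a conductor-like polarizable continuum model of water, in electronic energy, raises the barrier, counted from the separated molecules, by 9.4 kcal/mol.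

Where does the step lead? The step ends with a 1.8 kcal/mol reaction energy at ωB97M-V/def2-TZVP//B3LYP-D3(BJ)/ma-def2-SVP (with p functions on hydrogen) in a conductor-like polarizable continuum model of water, in electronic energy, between the minima at the two ends of the path. The geometry's method gives a 3.8 kcal/mol reaction energy at B3LYP-D3(BJ)/ma-def2-SVP (with p functions on hydrogen) in a conductor-like polarizable continuum model of water, in electronic energy, between the minima at the two ends of the path.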